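I have the step in front of me: `Cc1c(c(ccc1)[C@@H]1[N:2](C)CCc2c1cc(O)c(Cl)c2)C.C(=C)[CH2:4][Br:5]>>C=C[CH2:4][N@+:2]1(C)CCc2cc(Cl)c(O)cc2[C@@H]1c1cccc(C)c1C.[Br-:5]`. The forecaster reasoned that the lone pair on N2 would attack C4 from the back. Bromide should leave from the opposite side. The step is a halide displacement at carbon by a tertiary amine.

What do the drawn structures give me? In the substrate, N2 is a ring nitrogen with a methyl group. In the allyl bromide, C4 carries Br5 and stands next to the vinyl group. So N2-C4 forms and C4-Br5 breaks. I commit to that reading and go back to the forecaster's reasons.

How high should the barrier be? The forecaster reasoned that two neutral molecules would become an ion pair. It expected the charges to be held together only by their mutual attraction. It expected that to cost energy. The vinyl group should help, because its pi system would overlap the breaking and forming bonds. Bromide should help too, as a good leaving group with a weak carbon-halogen bond. The large amine with its two aromatic rings should stabilise the developing charge. The forecaster argued that N2 would be harder to reach. It pictured the methyl group, the ring and the neighbouring benzylic carbon with its dimethylphenyl group as obstacles to the approach. It also thought that this amine would be somewhat less basic than a simple trialkylamine. The forecaster weighed these effects and expected a clearly positive barrier.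

And the lengths? The forecaster reasoned that building up ionic character would stretch C4-Br5 well beyond its normal length. It expected N2-C4 to be fairly short, though above its final length.

Now I go to the calculation. The measure is gas-phase electronic energy, from the separated molecules, save where noted. The source of the coordinates and energies is the neural network potential OrbMol v2.

The barrier comes first. The calculation gives a 19.2 kcal/mol barrier. The blind forecast of 14.0 kcal/mol for the barrier lies 5.2 kcal/mol under the calculated value. The path was followed from a single initial conformer.

Next I need the bonds. GFN2-xTB supplied charges and Wiberg bond orders.

I take the bond that breaks. The reactant shows C4-Br5 measuring 1.96 Å at the start of the path. The saddle point has C4-Br5 at 2.57 Å in the transition structure, with a C4-Br5 bond order of 0.44. The guess of 2.50 Å for C4-Br5 is 0.07 Å shorter than the calculated value.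

Then I take the bond that forms. The product shows N2-C4 of length 1.53 Å in the path's last minimum. The saddle point has N2-C4 at 2.01 Å at the saddle point, with an N2-C4 bond order of 0.34. The forecast of 2.10 Å for N2-C4 is 0.09 Å longer than the calculated value. The potential was fitted to ωB97M-V with def2-TZVPD.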